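`COC/[N:7]=[C:9](\C)[O:2][C:8](C)=O`

N7-C8 has to form and O2-C8 has to break. C8 carries a methyl group and a carbonyl oxygen; it starts on O2 in `COC/[N:7]=[C:9](\C)[O:2][C:8](C)=O` and ends on N7 in `COC[N:7]([C:9](C)=[O:2])[C:8](C)=O`. In the same step C9-O2 rises to a double bond and C9-N7 drops to a single bond. Anyone planning around this step wants one figure for it, and that raises some plain questions. How high is the barrier to this transfer? Which kind of energy is being quoted when somebody names that figure? And from which point is the climb counted?

What follows is electronic energy at ωB97M-V/def2-TZVP on geometries from B3LYP-D3(BJ)/def2-SVP in the gas phase wherever nothing else is named, with each barrier counted from the reactant at its lowest located minimum. For the transfer of C8 from O2 to N7, the calculation arrives at a barrier in electronic energy above the reactant at its lowest located minimum at ωB97M-V/def2-TZVP//B3LYP-D3(BJ)/def2-SVP in the gas phase that comes to 18.2 kcal/mol. That is the bare figure, and the corrections come one at a time.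

Zero-point energy is the first of them. The saddle point then carries a barrier in electronic energy with zero-point energy above the reactant at its lowest located minimum at ωB97M-V/def2-TZVP//B3LYP-D3(BJ)/def2-SVP in the gas phase that comes to 17.6 kcal/mol. Enthalpy is the next kind on the way. Going from electronic energy to enthalpy at B3LYP-D3(BJ)/def2-SVP in the gas phase lowers the barrier, counted from the reactant at its lowest located minimum, by 1.1 kcal/mol, and the value itself is a barrier in enthalpy above the reactant at its lowest located minimum at ωB97M-V/def2-TZVP//B3LYP-D3(BJ)/def2-SVP in the gas phase that comes to 17.2 kcal/mol.

Now free energy enters, first with every vibration treated in the plain way. Here the calculation reports a barrier in free energy (harmonic, 1 atm) above the reactant at its lowest located minimum at ωB97M-V/def2-TZVP//B3LYP-D3(BJ)/def2-SVP in the gas phase that comes to 18.9 kcal/mol. The low modes can also be handled differently, and that version of the count stands at a barrier in free energy (low modes after Grimme, 1 atm) above the reactant at its lowest located minimum at ωB97M-V/def2-TZVP//B3LYP-D3(BJ)/def2-SVP in the gas phase that comes to 18.2 kcal/mol.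

One setting remains for a free energy. The standard state of a free energy for dissolved molecules is the fixed concentration at which each species is taken to be present. Under that convention the harmonic treatment comes to a barrier in free energy (harmonic, 1 M) above the reactant at its lowest located minimum at ωB97M-V/def2-TZVP//B3LYP-D3(BJ)/def2-SVP in the gas phase that comes to 18.9 kcal/mol. With the low modes handled the other way, the step has a barrier in free energy (low modes after Grimme, 1 M) above the reactant at its lowest located minimum at ωB97M-V/def2-TZVP//B3LYP-D3(BJ)/def2-SVP in the gas phase that comes to 18.2 kcal/mol.

The last question concerns the zero. This is one molecule rearranging, so there are no separate partners and no complex between them to count from. All the figures so far start from the reactant at its lowest located minimum. The minimum at the reactant end of the path is a second starting point, and from there the bare electronic count gives a barrier in electronic energy above the minimum at the reactant end of the path at ωB97M-V/def2-TZVP//B3LYP-D3(BJ)/def2-SVP in the gas phase that comes to 15.8 kcal/mol.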